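`C[C:3]#[N+:8][CH2-:4].C/[CH:6]=[N:9]/c1ccc(Cl)cc1`

Two bonds have to be made in this step, C3-C6 and C4-N9. Here is the reaction as drawn, with the reacting atoms labelled: `C[C:3]#[N+:8][CH2-:4].C/[CH:6]=[N:9]/c1ccc(Cl)cc1>>C[C:3]1=[N:8][CH2:4][N:9](c2ccc(Cl)cc2)[C@H:6]1C`. As drawn, from left to right, this step is a 1,3-dipolar cycloaddition of a nitrile ylide to an imine.

Read the left-hand partner with me. A methyl group sits on C3, C3 is joined to N8, and N8 is joined to C4, the methylene end. The drawing puts a formal positive charge on N8 and a formal negative charge on C4. Now take the right-hand partner. C6 carries a methyl group and one hydrogen, and it is joined by a double bond to N9, which carries the chlorophenyl group. On the right of the arrow you find both formal charges gone. C3-C6 is a new bond, C4-N9 is a new bond, C3-N8 drops from a triple to a double bond, and C6-N9 drops to a single bond. Follow the atoms round with your finger: C3, N8, C4, N9, C6 and back to C3, so a ring closes. The methyl group on C3 stays there, the methyl group on C6 stays there, and the chlorophenyl group stays on N9. Count the members of that ring in the drawn product and you reach five.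

Now we walk the path from the reactant end to the product end, and two conventions come along. Note that what follows is electronic energy at B3LYP-D3(BJ)/def2-SVP in the gas phase, with each barrier counted from the complex of the two partners, wherever nothing else is named. Note also that by bond order is meant the Wiberg bond order in the IAO basis.

Put your eye on the atom pairs C3 and C6, then C4 and N9, whose new bonds you have just met. 1% into the stretch of the path in which the bonds change, the electronic energy at B3LYP-D3(BJ)/def2-SVP in the gas phase stands at 3.0 kcal/mol above the complex of the two partners; C3-C6 is 2.66 Å long (bond order 0.08), C4-N9 is 2.96 Å long (0.03).

Where does the transition state lie? The transition state is reached at 41% of the stretch of the path in which the bonds change. Judged by how far the bond changes have come at the transition state, 26% on average (under 40% early, over 60% late), the transition state is early; the per cent of the stretch says where it lies on the way, which is another measure.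

How high is the barrier at that transition state? The calculation gives a 7.2 kcal/mol barrier above the complex of the two partners, in electronic energy at B3LYP-D3(BJ)/def2-SVP in the gas phase. Beside it stands an 8.7 kcal/mol barrier above the complex of the two partners, in electronic energy at ωB97M-V/def2-TZVP//B3LYP-D3(BJ)/def2-SVP in the gas phase. The path runs in one stage.

How long are C3-C6 and C4-N9 near the close of the stretch? 97% into the stretch of the path in which the bonds change, the electronic energy at B3LYP-D3(BJ)/def2-SVP in the gas phase stands at 40.3 kcal/mol below the complex of the two partners; C3-C6 is 1.55 Å long (bond order 0.96), C4-N9 is 1.68 Å long (0.86). The point at 97% of that stretch is not the path's end: its energy stands 18.1 kcal/mol above the minimum at the product end of the path. The step has a reaction energy that comes to -58.4 kcal/mol between the minima at the two ends of the path, in electronic energy at B3LYP-D3(BJ)/def2-SVP in the gas phase.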